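`Fc1cccc(-c2ccc[n:6]c2)c1.C[C:9](=[O:3])[O:1][OH:7]`

Let us start with what the drawing gives us. The ring nitrogen N6 has a hydrogen-bearing carbon on each side, and the fluorophenyl group stands on the next carbon along. On the other molecule, O7 carries H7 and is joined to O1. O1 sits on C9, which also bears the double-bonded O3 and a methyl group. We draw the whole step as `Fc1cccc(-c2ccc[n:6]c2)c1.C[C:9](=[O:3])[O:1][OH:7]>>Fc1cccc(-c2ccc[n+:6]([O-:7])c2)c1.C[C:9]([OH:3])=[O:1]`.

As drawn, from left to right, this step is an oxidation of a pyridine at nitrogen to its N-oxide by a peracid.

Two bonds form, N6-O7 and H7-O3, and two break, O7-H7 and O7-O1. In the same step C9-O1 rises to a double bond and C9-O3 drops to a single bond.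

What would we guess from these structures alone? The forecaster pictured N6 attacking O7 along the oxygen-oxygen axis, with H7 shifting to O3 in one concerted motion. The forecaster reasoned that the fluorophenyl group should make N6 somewhat less nucleophilic and raise the barrier a little. The forecaster expected the acetyl group to make O7 electrophilic. For the overall step, one would expect a weak oxygen-oxygen bond to give way to a strong nitrogen-oxygen bond. The forecaster reasoned that the step should therefore run strongly downhill.

Now we put energies on the board: what follows is electronic energy at ωB97M-V/def2-TZVP on geometries from B3LYP-D3(BJ)/def2-SVP in the gas phase, with each barrier counted from the separated molecules, wherever nothing else is named. For the saddle point the calculation gives a 23.1 kcal/mol barrier above the separated molecules, in electronic energy at ωB97M-V/def2-TZVP//B3LYP-D3(BJ)/def2-SVP in the gas phase. On the height of this saddle point, the blind forecast of 20.0 kcal/mol for the barrier in electronic energy above the separated molecules at ωB97M-V/def2-TZVP//B3LYP-D3(BJ)/def2-SVP in the gas phase turned out 3.1 kcal/mol too low.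

Let us walk through the kinds of energy. With zero-point energy in the count, we write a 22.9 kcal/mol barrier above the separated molecules, in electronic energy with zero-point energy at ωB97M-V/def2-TZVP//B3LYP-D3(BJ)/def2-SVP in the gas phase. Enthalpy is the next kind, and here the barrier, counted from the separated molecules, moves by 0.1 kcal/mol when enthalpy takes the place of electronic energy at B3LYP-D3(BJ)/def2-SVP in the gas phase: the two values count as about the same. Free energy comes next, and we write a 33.4 kcal/mol barrier above the separated molecules, in free energy (harmonic, 1 atm) at ωB97M-V/def2-TZVP//B3LYP-D3(BJ)/def2-SVP in the gas phase. The treatment of low modes changes that entry, and the board now carries a 35.4 kcal/mol barrier above the separated molecules, in free energy (low modes after Grimme, 1 atm) at ωB97M-V/def2-TZVP//B3LYP-D3(BJ)/def2-SVP in the gas phase.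

A standard state names the reference pressure or concentration assigned to each molecule when its free energy is counted. Switching that reference, we write a 31.5 kcal/mol barrier above the separated molecules, in free energy (harmonic, 1 M) at ωB97M-V/def2-TZVP//B3LYP-D3(BJ)/def2-SVP in the gas phase. With the low-mode treatment as well, we have a 33.5 kcal/mol barrier above the separated molecules, in free energy (low modes after Grimme, 1 M) at ωB97M-V/def2-TZVP//B3LYP-D3(BJ)/def2-SVP in the gas phase.

So far every count has started from the separated molecules. The two molecules can also sit together as a complex, and from that minimum we write a 31.9 kcal/mol barrier above the complex of the two partners, in electronic energy at ωB97M-V/def2-TZVP//B3LYP-D3(BJ)/def2-SVP in the gas phase. From the same complex we also note a 31.0 kcal/mol barrier above the complex of the two partners, in free energy (low modes after Grimme, 1 atm) at ωB97M-V/def2-TZVP//B3LYP-D3(BJ)/def2-SVP in the gas phase. How far apart do the two zeros lie on the geometry level?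

Counted from the complex of the two partners the barrier in electronic energy at B3LYP-D3(BJ)/def2-SVP in the gas phase is 13.9 kcal/mol higher than counted from the separated molecules. One caution: in a basis of this size each partner borrows the other's basis functions once the two are close, which lowers the complex and the transition state by a few kcal/mol against the separated molecules (basis-set superposition).

Where does the step lead? We write a reaction energy of -28.1 kcal/mol between the minima at the two ends of the path, in electronic energy at ωB97M-V/def2-TZVP//B3LYP-D3(BJ)/def2-SVP in the gas phase. We also note a reaction energy of -32.2 kcal/mol between the minima at the two ends of the path, in electronic energy at B3LYP-D3(BJ)/def2-SVP in the gas phase. The calculation finds a reaction energy of -21.5 kcal/mol between the separate, relaxed molecules of the two sides, in electronic energy at ωB97M-V/def2-TZVP//B3LYP-D3(BJ)/def2-SVP in the gas phase. The blind forecast of -42.0 kcal/mol for the reaction energy in electronic energy between the separate, relaxed molecules of the two sides at ωB97M-V/def2-TZVP//B3LYP-D3(BJ)/def2-SVP in the gas phase turned out 20.5 kcal/mol too low.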